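`[CH:4]#[N+:3][CH2-:7].CS/[CH:6]=[CH:1]/C`

C4-C1 and C7-C6 are the two bonds to be made in `[CH:4]#[N+:3][CH2-:7].CS/[CH:6]=[CH:1]/C>>CS[C@H:6]1[CH2:7][N:3]=[CH:4][C@@H:1]1C`, and no bond has to be broken outright. As drawn, from left to right, this step is a 1,3-dipolar cycloaddition of a nitrile ylide to an alkene.

The nitrile ylide `[CH:4]#[N+:3][CH2-:7]` is an open chain of three heavy atoms, with N3 in the middle and C4 and C7 at its two ends. C4 carries one hydrogen and is joined to N3 by a carbon-nitrogen triple bond. N3 carries the formal positive charge. C7 is a methylene end that carries the formal negative charge, and it is joined to N3 by a bond drawn single. The alkene `C/[CH:1]=[CH:6]/SC` is also open-chain and is drawn trans, with one hydrogen on each of its two doubly bonded carbons. C6 bears a methylthio group through sulfur, and C1 bears a methyl group. The labels pair the ends of the two molecules: C4 is joined to C1, the carbon with the methyl group, and C7 is joined to C6, the carbon with the sulfur. C1-C6 drops to a single bond.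

The product `CS[C@H:6]1[CH2:7][N:3]=[CH:4][C@@H:1]1C` is a five-membered ring of four carbons and one nitrogen, closed by the two new bonds, and it carries no formal charges. A carbon-nitrogen double bond stands in the ring where the ylide had its triple bond, and C4 keeps its one hydrogen. C7 is now a ring methylene group. C6, with its methylthio group, and C1, with its methyl group, each bear one hydrogen and are drawn as stereocentres.

Counted from the separated molecules: electronic energies, gas phase, geometries from B3LYP-D3(BJ)/def2-SVP throughout. At M06-2X/def2-TZVP this step's barrier is 7.7 kcal/mol, at ωB97M-V/def2-TZVP 7.3 kcal/mol: a move by -0.4 kcal/mol. Of its class 102 steps are computed alike: for them that move has a median of -0.2 kcal/mol, and eight of ten lie between -0.5 kcal/mol and +0.1 kcal/mol: this step lies inside that span. A small median move, -0.2 kcal/mol: on a next step of this class computed alike allow for 0.3 kcal/mol around the barrier at M06-2X/def2-TZVP with the median added: so near the sum came to the barrier at ωB97M-V/def2-TZVP in eight of ten or more of these steps. Tried on this step: 7.5 kcal/mol expected, 7.3 kcal/mol found at ωB97M-V/def2-TZVP: off by 0.2 kcal/mol, inside the allowance.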